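`C/[N:3]=[CH:6]/[CH:9]=[CH:7]\[O:4][C:8](=O)c1ccc(F)cc1`

Two bonds are on your page today: N3-C8 has to be made and O4-C8 has to be broken, in this reaction: `C/[N:3]=[CH:6]/[CH:9]=[CH:7]\[O:4][C:8](=O)c1ccc(F)cc1>>C[N:3](/[CH:6]=[CH:9]\[CH:7]=[O:4])[C:8](=O)c1ccc(F)cc1`. As drawn, from left to right, this step is a 1,5-shift of an acyl group from oxygen to nitrogen.

What is the reactant? It is an open chain, and you read it from the methyl end. The methyl group sits on N3, N3 is double-bonded to C6, C6 is singly bonded to C9, C9 is double-bonded to C7, and C7 is singly bonded to O4. O4 carries C8, and C8 bears a carbonyl oxygen and a para-fluorophenyl group. You have an imine at one end of the chain and an enol ester at the other. C6, C9 and C7 each carry one hydrogen. How do the double bonds stand as drawn? Across the double bond between C9 and C7, C6 and O4 lie cis; across the one between N3 and C6, the methyl group and C9 lie trans.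

What is the product? Here N3 is the nitrogen of an amide: it carries the methyl group, C6 and C8, all by single bonds. O4 is the oxygen of an aldehyde at C7. What happens in the chain between N3 and O4? N3-C6 drops to a single bond. C6-C9 rises to a double bond. C9-C7 drops to a single bond. C7-O4 rises to a double bond. Across the new double bond between C6 and C9, N3 and C7 lie cis as drawn. And formal charges? Neither side carries any.

Barriers are told in electronic energy, at B3LYP-D3(BJ)/def2-SVP; the geometries are those optimised in the gas phase, and a solvent model enters by single-point energies on them; barriers are heights above the reactant at its lowest located minimum. This step has a barrier of 13.1 kcal/mol in the gas phase and one of 11.8 kcal/mol in a conductor-like polarizable continuum model of toluene; that makes a shift of -1.3 kcal/mol. With 155 steps of this class counted, eight of ten shifts lie from -1.5 kcal/mol to -0.2 kcal/mol, around a median of -0.9 kcal/mol; this step is one of the counted; it lies within that span. Turning to a further step of this class, its barrier in the gas phase less 0.9 kcal/mol stands for the one in the conductor-like model of toluene; the margin on that is 0.7 kcal/mol, the span's greatest distance from the median; the margin is on the shift alone, not on how true the continuum model is; at 0.7 kcal/mol the margin is over half of the median's 0.9 kcal/mol: the rule says which way the barrier shifts rather than how far. For the step at hand, 13.1 kcal/mol less 0.9 kcal/mol gives 12.2 kcal/mol; in the conductor-like model of toluene the calculation finds 11.8 kcal/mol; the gap, 0.4 kcal/mol, lies inside the margin; with nothing taken off the gap would be 1.3 kcal/mol.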